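`CC1=[CH:3][C@@H:2]2[N:4]=[N:8][C@@:6]1(C)[N:9]=[N:10]2>>Cc1[c:6](C)[n:8][n:4][cH:2][cH:3]1.[N:10]#[N:9]`

`C[C@:6]12C(CO)=[CH:3][C@H:2]([N:4]=[N:8]1)[N:10]=[N:9]2>>C[c:6]1c(CO)[cH:3][cH:2][n:4][n:8]1.[N:10]#[N:9]`

The pair shown is made of two reactions of a single class: each time, from left to right as drawn, a retro-Diels-Alder loss of dinitrogen from the bicyclic adduct of an azine and an alkyne.

One change separates the two structures: where the methyl member has a methyl group on an unlabelled ring carbon, the hydroxymethyl member has a hydroxymethyl group. Left-hand side, both members: a single bicyclic molecule with bridgeheads C2 and C6, joined by three two-atom bridges. These are N4-N8, N9-N10, and C3 with the unlabelled carbon that bears the changed group. Right-hand side: two molecules, a six-membered ring and dinitrogen. The ring is made of C2, C3, C6, N4, N8 and the group-bearing carbon, while the dinitrogen is N9 and N10.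

Gone on the right: C6-N9 and N10-C2, the two bonds that tied the N9-N10 bridge to the bridgeheads. No new pair of atoms is bonded. N9-N10 rises to a triple bond. In the ring, C6-N8, C2-N4 and C2-C3 gain double-bond character, and N4-N8, drawn double on the left-hand side, gives up part of its double-bond character.

Position of the changed group, same on both sides: its ring carbon is bonded to C6 and to C3. The group is next to both of those atoms and further off from C2, N9 and N10.

Either member's reaction energy is a difference between the separate, relaxed molecules of the two sides: right-hand side less left-hand side; neither the kind of energy nor the medium changes: each number is an electronic reaction energy in the gas phase; lower means further towards the negative; at 1.0 kcal/mol or less apart, two reaction energies are too close to call; reactants and products keep the structures optimised at B3LYP-D3(BJ)/def2-SVP, at whichever level their energy is computed.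

The methyl member's reaction energy at B3LYP-D3(BJ)/def2-SVP amounts to -59.7 kcal/mol, the hydroxymethyl member's to -58.7 kcal/mol; neither is named as the lower, since 1.0 kcal/mol is too close to call.

At B3LYP-D3(BJ)/def2-TZVP, -63.9 kcal/mol is computed as the reaction energy of the methyl member, -62.8 kcal/mol as that of the hydroxymethyl member; the two differ by 1.1 kcal/mol, with the methyl member the lower.

The hydroxymethyl member's reaction energy less the methyl member's equals the energy of an exchange on paper, in which the hydroxymethyl member's reaction runs forwards and the methyl member's backwards.

Between B3LYP-D3(BJ)/def2-SVP and B3LYP-D3(BJ)/def2-TZVP the shifts in reaction energy are -4.2 kcal/mol for the methyl member, -4.1 kcal/mol for the hydroxymethyl member; the difference between the two changes by 0.1 kcal/mol, from +1.0 kcal/mol to +1.1 kcal/mol.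

In this class, where 53 pairs of 42 reactions are counted, a reaction energy shifts by 4.2 kcal/mol in the median, a difference by 0.2 kcal/mol (sizes only); eight in ten differences change by 0.4 kcal/mol at most; ranking is possible at B3LYP-D3(BJ)/def2-SVP for 30 pairs: at B3LYP-D3(BJ)/def2-TZVP the ranking comes out the same in 29, opposite in none, too close to call in 1; this pair was itself counted for the class.

On a further pair from this class, take the difference as it stands at B3LYP-D3(BJ)/def2-SVP and use that value at B3LYP-D3(BJ)/def2-TZVP: eight pairs out of ten stay within 0.4 kcal/mol; the ranking is kept in 29 of 30 ranked pairs; single reaction energies are shifted at least twice as much, 4.2 kcal/mol against 0.2 kcal/mol in the median; the 0.4 kcal/mol reflects how the differences scatter, not how accurate either level is.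

Carried over unchanged, this pair's difference would be off by 0.1 kcal/mol, within the 0.4 kcal/mol allowed; the call is too close at B3LYP-D3(BJ)/def2-SVP; at B3LYP-D3(BJ)/def2-TZVP the lower reaction energy belongs to the methyl member.

How often such an estimate holds was counted on some computed cases of the class; for further cases it may hold less often.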